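Start with the groups on the reacting atoms. The nitrone `C1CC1[N+:9](=[CH2:2])[O-:6]` has a cyclopropyl group on N9, and N9 also bears the oxygen O6 and the methylene carbon C2, which carries hydrogens and nothing else. The two ends of the nitrone that can take new bonds are C2 and O6, with N9 between them. The alkyne `C[C:4]#[C:8]c1ccccn1` has a different group on each end of its triple bond: a methyl group on C4 and, on C8, a pyridyl ring joined through the carbon next to the ring nitrogen.

Which end goes to which carbon? Two pairings exist, and each makes two new bonds. Path 1, drawn as `C1CC1[N+:9](=[CH2:2])[O-:6].C[C:4]#[C:8]c1ccccn1>>C[C:4]1=[C:8](c2ccccn2)[O:6][N:9](C2CC2)[CH2:2]1`, is the one in which C2-C4 and O6-C8 form. It leads to `CC1=C(c2ccccn2)ON(C2CC2)C1`, with the pyridyl ring on the carbon bonded to oxygen. Path 2, drawn as `C1CC1[N+:9](=[CH2:2])[O-:6].C[C:4]#[C:8]c1ccccn1>>C[C:4]1=[C:8](c2ccccn2)[CH2:2][N:9](C2CC2)[O:6]1`, is the one in which C2-C8 and O6-C4 form. It leads to `CC1=C(c2ccccn2)CN(C2CC2)O1`, with the methyl group on the carbon bonded to oxygen. Both drawn products contain a five-membered ring with nitrogen next to oxygen.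

What should the structures decide? The forecaster thought that the small methylene end and the small oxygen would do little to tell the paths apart. It reasoned that the pyridyl ring on the alkyne would decide the matter. The forecaster reasoned that the alkyne carbon taking the oxygen would carry the larger share of developing positive or odd-electron character. A pyridyl ring on that carbon should stabilise the transition state, while a methyl group there would give only weak help. Path 1 would place the ring in just that position. The forecaster expected that path 1 would have the lower barrier, and it also guessed the size of the gap.

The level is ωB97M-V/def2-TZVP//B3LYP-D3(BJ)/def2-SVP in the gas phase, the energies are given in electronic energy and a barrier is counted from the separated molecules, unless something else is named. On the order of the two barriers, the blind forecast that path 1 would have the lower barrier does not hold: the barrier in electronic energy above the separated molecules at ωB97M-V/def2-TZVP//B3LYP-D3(BJ)/def2-SVP in the gas phase on path 2, 12.6 kcal/mol, is lower than that on path 1, 13.9 kcal/mol. The blind forecast of 2.0 kcal/mol for the gap by which path 1 would lie below the other, both barriers taken in electronic energy above the separated molecules at ωB97M-V/def2-TZVP//B3LYP-D3(BJ)/def2-SVP in the gas phase, came out 3.3 kcal/mol too large.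

What stands as the verdict? At ωB97M-V/def2-TZVP, path 2 is favoured over path 1, of the paths computed, and the barrier in electronic energy above the separated molecules at ωB97M-V/def2-TZVP//B3LYP-D3(BJ)/def2-SVP in the gas phase of path 1 lies 1.3 kcal/mol above that of path 2. This verdict belongs to that one level, and the levels tried divide on it. A second level enters here, where the barrier in electronic energy above the separated molecules at B3LYP-D3(BJ)/def2-SVP in the gas phase on path 2, 7.9 kcal/mol, and that on path 1, 7.0 kcal/mol, are about the same.

What do the transition states look like? In both, the reacting atoms form a ring of five atoms. The bond orders are of Wiberg's kind, in the IAO basis, at B3LYP-D3(BJ)/def2-SVP.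

Take path 1. C2-C4 has made 42% of its change in bond order at the transition state of path 1, and O6-C8 has made 21% of its change in bond order. C2-C4 is further along than O6-C8 at the transition state of path 1. The same structure has a synchronicity of 0.68 at the transition state of path 1.

Path 2 comes next. C2-C8 has made 32% of its change in bond order at the transition state of path 2, and O6-C4 has made 29% of its change in bond order. C2-C8 and O6-C4 are about equally far along at the transition state of path 2.

How do the two structures compare when set side by side? On the average progress of the forming bonds, the mean share of their change in bond order that the two forming bonds have made at the transition state of path 2, 30%, and that at the transition state of path 1, 32%, are about the same. On how evenly the two bonds advance, the synchronicity at the transition state of path 1, 0.68, is smaller than that at the transition state of path 2, 0.94. As to the place along the path, the transition state is early in both paths.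

The products remain. Their rings hold the same kinds of atoms and differ in where the methyl group and the pyridyl ring stand. For these two rings, the reaction energy in electronic energy between the separate, relaxed molecules of the two sides at ωB97M-V/def2-TZVP//B3LYP-D3(BJ)/def2-SVP in the gas phase on path 1, -51.8 kcal/mol, is higher than that on path 2, -55.2 kcal/mol.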